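How close can someone come to the barrier of this step, and to the length of its forming bond, from the drawing alone?

Let us take it patiently. The forecaster could see the structures and which bonds change; it could see no number from the calculation. This is the reaction it had in front of it: `c1(ccccc1)Nc1n(c2c(cc(C(F)(F)F)cc2)n1)O[c:4]1[cH:9][cH:2]c(Cl)cc1.[CH3:7]>>c1c2nc(n(O[C:4]3[C@@H:9]([CH:2]=C(Cl)C=C3)[CH3:7])c2ccc1C(F)(F)F)Nc1ccccc1`. As drawn, the step is an attack of a small carbon radical on a ring carbon of a six-membered aromatic ring.

Read the drawing slowly. The substrate has a fused ring system that carries a trifluoromethyl group and an anilino group. One of its ring nitrogens bears an oxygen, and that oxygen links to C4 of a six-membered ring with a chlorine opposite C4. C9 is a ring carbon with one hydrogen, bonded to C4 and to C2. The one bond drawn as forming is C9-C7, and none is drawn as breaking. In the product C9 carries C7 and one hydrogen, and C4 is drawn as the radical carbon.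

Now the reasoning. The forecaster reasoned that the main cost was disrupting the aromatic ring. It expected the oxygen on C4 to stabilise the developing spin through a lone pair. The forecaster judged this help weakened by the electron-poor nitrogen bound to that oxygen. It expected dispersion contact between the methyl radical and the large substrate to lower the barrier a little. The forecaster reasoned that the step would release energy, with a strong carbon-carbon bond gained at the ring's expense. It expected an early transition state. The forecaster expected the forming C9-C7 bond to stay long there.

Now to the calculation. Numbers mean gas-phase electronic energy, counted from the separate molecules. Energies and coordinates are those of OrbMol v2 (a neural network potential).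

The step as a whole comes with a reaction energy that comes to -18.4 kcal/mol between the isolated, relaxed molecules of both sides. For the climb itself the calculation shows a barrier of 7.0 kcal/mol, and the blind forecast of 7.5 kcal/mol for the barrier lies 0.5 kcal/mol over the calculated value. A single initial conformer lies behind the barrier.

Turn to the geometry. Two ring bonds meet at C9, and the optimised structures give a C4-C9 length of 1.38 Å in the path's first minimum and a C9-C2 distance of 1.38 Å at the path's start. The same two bonds, with the new one beside them, come to a C4-C9 distance of 1.49 Å at the path's product end, a C9-C2 distance of 1.50 Å at the product end of the path and a C9-C7 distance of 1.55 Å at the end of the path. The picture between those two has a C4-C9 separation of 1.41 Å at the saddle and a C9-C2 distance of 1.41 Å at the transition state. The forming bond has C9-C7 at 2.18 Å at the transition state, and the forecast of 2.29 Å for C9-C7 is 0.11 Å longer than the calculated value. The potential approximates ωB97M-V in def2-TZVPD. The energy of the separated reactants was raised by four tenths of a kcal/mol, to match DFT on steps of this kind.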